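`COc1ccc([C:8]2=[CH:3][C@@H:7]3[O:2][C:5](=O)[C@@:4]2(F)[CH:6]=[CH:9]3)cc1`

When a bridged ring sheds carbon dioxide, what does the group on C8 do to the barrier?

Let's draw both members on the board. The 4-methoxyphenyl member is `COc1ccc([C:8]2=[CH:3][C@@H:7]3[O:2][C:5](=O)[C@@:4]2(F)[CH:6]=[CH:9]3)cc1>>O=[C:5]=[O:2].COc1ccc(-[c:8]2[c:4](F)[cH:6][cH:9][cH:7][cH:3]2)cc1`, and the trimethylsilyl member is `C[Si](C)(C)[C:8]1=[CH:3][C@@H:7]2[O:2][C:5](=O)[C@@:4]1(F)[CH:6]=[CH:9]2>>O=[C:5]=[O:2].C[Si](C)(C)[c:8]1[c:4](F)[cH:6][cH:9][cH:7][cH:3]1`. We read the reactant atom by atom. C4 and C7 are the bridgeheads. Three bridges join them: C5 and O2, with C5 also carrying the carbonyl oxygen; C8 and C3, joined by a double bond; and C6 and C9, joined by the other double bond. Fluorine sits on C4.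

Two bonds must break, C4-C5 and C7-O2. Carbon dioxide leaves with C5 and O2, and the six carbons left behind make a benzene ring with fluorine on C4 and the varied group on C8.

The change itself is one group on C8, and C8 lies on neither breaking bond. It is bonded directly to C4, while C3 stands between C8 and C7. So two questions are open. What barrier does each member have? And what do the two breaking bonds do at each transition state?

We need a common footing for the energies: the level is ωB97M-V/def2-TZVP//B3LYP-D3(BJ)/def2-SVP in the gas phase and the energies are given in electronic energy, unless something else is named; a barrier is counted from the reactant at its lowest located minimum. On that footing, from the 4-methoxyphenyl member to the trimethylsilyl member the barrier in electronic energy above the reactant at its lowest located minimum at ωB97M-V/def2-TZVP//B3LYP-D3(BJ)/def2-SVP in the gas phase goes up by 1.4 kcal/mol, from 16.9 kcal/mol to 18.3 kcal/mol.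

Now we turn to the saddle points, and for those the bond orders are of Wiberg's kind, in the IAO basis, at B3LYP-D3(BJ)/def2-SVP. C4 is the neighbour of C8. We take C4-C5 now, then C7-O2, and then the mean of the pair. The two members are about the same in the mean share of their change in bond order that the two breaking bonds have made, the share of its change in bond order that C4-C5 has made and the share of its change in bond order that C7-O2 has made, all at the transition state.

How do the two bonds stand within each member? At the transition state of the 4-methoxyphenyl member, C7-O2 is further along than C4-C5, and C7-O2 is further along than C4-C5 at the transition state of the trimethylsilyl member. As for the place of the saddle point on the path, the transition state is early in both members.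

How evenly do the bonds change? In the calculation, the synchronicity at the transition state of the trimethylsilyl member, 0.75, is larger than that at the transition state of the 4-methoxyphenyl member, 0.68.

Where does each step end? Here the reaction energy in electronic energy between the separate, relaxed molecules of the two sides at ωB97M-V/def2-TZVP//B3LYP-D3(BJ)/def2-SVP in the gas phase for the 4-methoxyphenyl member, -46.5 kcal/mol, is lower than that for the trimethylsilyl member, -45.1 kcal/mol.

We close with the energies from the geometry optimisation itself, where the barrier in electronic energy above the reactant at its lowest located minimum at B3LYP-D3(BJ)/def2-SVP in the gas phase for the 4-methoxyphenyl member, 11.8 kcal/mol, is lower than that for the trimethylsilyl member, 13.2 kcal/mol.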